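Student: How high is the barrier when `C=C(C=O)CCC(=C)C=O` rearranges into itself, and what does the transition state look like?

Tutor: Let us start where somebody with nothing but the drawn structures would start. The forecaster thought at once of a degenerate shift, since reactant and product are the same molecule. The forecaster reasoned that the two partial bonds of the chair should therefore be equal in length, and that the transition state would lie exactly midway between the two sides. Next it looked at the two aldehyde groups. The forecaster pictured the carbons that bear them as the seat of the greatest unpaired-electron character at the saddle point, and it thought that conjugating groups there would stabilise that character. The forecaster concluded that the transition state should be compact, with both partial bonds tight, and that the barrier should be pulled down by the aldehydes. The forecaster assumed that the conjugation of each aldehyde with its alkene would largely be kept in the chair, so it expected the net effect to remain a lowering.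

Before we go to the calculation, read the labels with me in `O=C[C:4](=[CH2:3])[CH2:8][CH2:6][C:2](C=O)=[CH2:7]>>O=C[C:4]([CH2:3][CH2:7][C:2](C=O)=[CH2:6])=[CH2:8]`. C4 and C2 each carry an aldehyde group. C3 and C7 are the two methylene ends of the double bonds, and C8 and C6 are the two saturated carbons of the tether. C3-C7 forms. C8-C6 breaks. C4-C8 rises to a double bond, and so does C6-C2. C3-C4 drops to a single bond, and C2-C7 does the same. The six reacting atoms form a ring at the transition state, and its shape is a chair.

Now the geometry. Take the new bond to begin with: the optimised saddle point has a C3-C7 distance of 1.68 Å at the transition state, on the way to a C3-C7 distance of 1.55 Å at the product end of the path. The blind forecast of 1.80 Å for C3-C7 at the transition state was 0.12 Å too long, which counts as a hit. The tether bond starts from a C8-C6 distance of 1.55 Å at the reactant end of the path, and the saddle point shows a C8-C6 distance of 1.88 Å at the transition state. On this second length, the forecast of 1.80 Å for C8-C6 was 0.08 Å too short, which counts as a hit.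

Distances tell only part of it, and you asked what the transition state looks like, which means asking how far each bond has come. A word on conventions: the charges are IAO charges and the bond orders are of Wiberg's kind, in the IAO basis, at B3LYP-D3(BJ)/def2-SVP. By that count C3-C7 has covered 82% of the way to its product bond order at the transition state, while C8-C6 has covered 42% of the way to its product bond order. The four flanking bonds can be read in pairs: the chair shows a C4-C8 bond order of 1.34 and a C6-C2 bond order of 1.34, and on the other side a C3-C4 bond order of 1.16 and a C2-C7 bond order of 1.16. Over the two sigma bonds, the two forming and breaking bonds have made 62% of their change in bond order on average. As to where on the path the saddle point lies, the blind forecast that the transition state would be central does not hold: the transition state is late.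

The motion at the top can be asked about too. The saddle point has a single imaginary frequency of 373i cm-1, and of the stretching of the two forming and breaking bonds in the imaginary mode, C8-C6 makes up 95%.

That leaves your question about the height. For the energies, what follows is electronic energy at ωB97M-V/def2-TZVP on geometries from B3LYP-D3(BJ)/def2-SVP in the gas phase wherever nothing else is named, with each barrier counted from the reactant at its lowest located minimum. The two sides are the same compound, and the calculation returns a reaction energy of 0.5 kcal/mol in electronic energy between the separate, relaxed molecules of the two sides at ωB97M-V/def2-TZVP//B3LYP-D3(BJ)/def2-SVP in the gas phase. The climb depends on the functional that evaluates it: with the saddle point and the minima on both sides kept as optimised at B3LYP-D3(BJ)/def2-SVP, the barrier in electronic energy above the reactant at its lowest located minimum in the gas phase comes to 25.3 kcal/mol at B3LYP-D3(BJ)/def2-SVP, 25.1 kcal/mol at B3LYP/6-31G(d), 26.5 kcal/mol at B3LYP-D3(BJ)/def2-TZVP, 23.0 kcal/mol at PBE0-D3(BJ)/def2-TZVP and 31.8 kcal/mol at ωB97M-V/def2-TZVP. The blind forecast of 26.0 kcal/mol for the barrier in electronic energy above the reactant at its lowest located minimum at ωB97M-V/def2-TZVP//B3LYP-D3(BJ)/def2-SVP in the gas phase was 5.8 kcal/mol too low.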